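Question: which bonds change in `FC(F)(F)[C:3]#[N+:2][N-:8]c1ccccc1.FC(F)(F)[N:9]=[CH2:5]>>FC(F)(F)[C:3]1=[N:2][N:8](c2ccccc2)[CH2:5][N:9]1C(F)(F)F`, and how does the energy run along the path of this step?

Two bonds have to be made: C3-N9 forms and N8-C5 forms. No bond is drawn as broken. C3-N2 is drawn triple on the left and double on the right, and N9-C5 drops to a single bond. In the left-hand partner, C3 carries a trifluoromethyl group and is joined to N2, and N2 is joined to N8, which carries a phenyl ring. N2 bears a formal plus charge and N8 a formal minus charge. In the other partner, N9 carries a trifluoromethyl group and is double-bonded to C5, a methylene end. C3 and N8 are the two ends of the three-atom chain C3, N2, N8, and N9 and C5 are the two ends of the double bond. The new bonds join end to end: C3 goes to N9 and N8 goes to C5. The drawn product is a five-membered ring. Its ring atoms in sequence are C3, N2, N8, C5 and N9. The trifluoromethyl groups stay on C3 and N9, the phenyl ring stays on N8, and C5 keeps its two hydrogens. The drawn product carries no formal charges.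

The step drawn here, read from left to right, is a 1,3-dipolar cycloaddition of a nitrile imine to an imine.

What remains open can be read off no drawing: the place of the transition state on the path, its height, and the state of the changing bonds there. For what follows, the level is B3LYP-D3(BJ)/def2-SVP in the gas phase and the energies are given in electronic energy, unless something else is named; a barrier is counted from the complex of the two partners. The charges are IAO charges and the bond orders are of Wiberg's kind, in the IAO basis.

Where does the transition state lie? The transition state lies at 29% of the stretch of the path in which the bonds change. How far have the bond changes come at the transition state? Judged by how far the bond changes have come at the transition state, 20% on average (under 40% early, over 60% late), the transition state is early; the per cent of the stretch says where it lies on the way, which is another measure. How high is the transition state? The calculation gives a barrier of 5.5 kcal/mol in electronic energy above the complex of the two partners at B3LYP-D3(BJ)/def2-SVP in the gas phase. Beside it stands a barrier of 7.5 kcal/mol in electronic energy above the complex of the two partners at ωB97M-V/def2-TZVP//B3LYP-D3(BJ)/def2-SVP in the gas phase. The path runs in one stage.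

At the transition state, the bonds to look at are C3-N9 and N8-C5. 29% into the stretch of the path in which the bonds change, the electronic energy at B3LYP-D3(BJ)/def2-SVP in the gas phase stands at 5.5 kcal/mol above the complex of the two partners; C3-N9 is 2.19 Å long (bond order 0.23), N8-C5 is 2.41 Å long (0.19).

Then look at C3-N9 and N8-C5 again. 98% into that stretch the energy stands at -41.6 kcal/mol; C3-N9 is 1.45 Å long (bond order 0.98), N8-C5 is 1.53 Å long (0.93).

The point at 98% of that stretch is not the path's end: its energy stands 14.1 kcal/mol above the minimum at the product end of the path. The step comes out with a -55.7 kcal/mol reaction energy in electronic energy between the minima at the two ends of the path at B3LYP-D3(BJ)/def2-SVP in the gas phase.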